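`O=[C:8]1[CH2:6][CH:9]=[CH:5][CH2:3][O:1]1>>O=[C:8]=[O:1].[CH2:6]=[CH:9][CH:5]=[CH2:3]`

`Cc1ccc([C:9]2=[CH:5][CH2:3][O:1][C:8](=O)[CH2:6]2)cc1>>Cc1ccc([C:9]([CH:5]=[CH2:3])=[CH2:6])cc1.O=[C:8]=[O:1]`

The two reactions drawn here belong to one class: read from left to right, each is a retro-hetero-Diels-Alder loss of carbon dioxide from a 3,6-dihydro-2-pyranone to a diene.

The hydrogen member and the 4-methylphenyl member differ in the group on C9: a hydrogen atom in the hydrogen member, a 4-methylphenyl group in the 4-methylphenyl member. Each reactant is a cyclic ester with a six-membered ring of five carbons and one oxygen, and the ring holds one carbon-carbon double bond. Going round the ring, O1 is bonded to the carbonyl carbon C8, C8 to the methylene carbon C6, C6 to C9, C9 by the double bond to C5, C5 to the methylene carbon C3, and C3 back to O1. In both members two ring bonds break, C6-C8 and C3-O1, and no bond forms between atoms that were unbonded. C6-C9 rises to a double bond, C5-C3 rises to a double bond, O1-C8 rises to a double bond, and C9-C5 drops to a single bond. The varied group sits on the alkene carbon C9, next to C6, which loses its bond to C8, and two bonds away from C3, which loses its bond to O1. The products are carbon dioxide, built on C8 and O1, and a diene with the chain C6, C9, C5, C3: butadiene from the hydrogen member, and from the 4-methylphenyl member a diene that carries the 4-methylphenyl group on its inner carbon C9.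

At 1.0 kcal/mol or less a gap counts as too close to call; the kind of energy and the medium stay the same throughout: electronic energy, in the gas phase; both members' barriers are counted from the reactant at its lowest located minimum; the geometries come from B3LYP-D3(BJ)/def2-SVP for both levels. The barriers at B3LYP/def2-SVP are 41.1 kcal/mol for the hydrogen member and 38.9 kcal/mol for the 4-methylphenyl member: the 4-methylphenyl member has the lower barrier, by 2.2 kcal/mol. The hydrogen member's barrier stands at 40.3 kcal/mol and the 4-methylphenyl member's at 38.0 kcal/mol at B3LYP-D3(BJ)/def2-SVP; the 4-methylphenyl member's is the lower by 2.3 kcal/mol. The change from B3LYP/def2-SVP to B3LYP-D3(BJ)/def2-SVP moves the hydrogen member's barrier by -0.8 kcal/mol and the 4-methylphenyl member's by -0.9 kcal/mol: the gap (the 4-methylphenyl member's barrier less the hydrogen member's) goes from -2.2 kcal/mol to -2.3 kcal/mol and so moves by 0.1 kcal/mol. Among 387 counted pairs that 306 reactions of the class form, the median size of a barrier's move is 0.9 kcal/mol, that of a gap's move 0.4 kcal/mol; 1.0 kcal/mol or less is the move of eight gaps in ten; where the gap is called at B3LYP/def2-SVP, in 253 pairs, the order holds at B3LYP-D3(BJ)/def2-SVP in 236, turns in none and is too close to call in 17; the count takes in this pair too. Where a further pair of the class comes in, the gap at B3LYP-D3(BJ)/def2-SVP is usually found within 1.0 kcal/mol of the gap at B3LYP/def2-SVP; a barrier by itself moves by 0.9 kcal/mol in the median, at least twice as far as a gap (0.4 kcal/mol); how true either level is lies outside these numbers. Here the gap moves by 0.1 kcal/mol, which is within the allowance of 1.0 kcal/mol; and the order stands: the lower barrier is the 4-methylphenyl member's at B3LYP/def2-SVP and at B3LYP-D3(BJ)/def2-SVP.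

How often such an estimate holds was counted on some computed cases of the class; for further cases it may hold less often.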